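`CC(=O)[N-:1]/[N+:7](C)=[N:4]/C(F)F.FC(F)(F)[C:6]#[CH:3]`

The ring in which the bonds change has five atoms, N1, N7, N4, C3 and C6, and the reaction as drawn carries them as labels: `CC(=O)[N-:1]/[N+:7](C)=[N:4]/C(F)F.FC(F)(F)[C:6]#[CH:3]>>CC(=O)[N:1]1[N:7](C)[N:4](C(F)F)[CH:3]=[C:6]1C(F)(F)F`. The step drawn here, read from left to right, is a 1,3-dipolar cycloaddition of an azimine to an alkyne.

The left side holds two molecules. The azimine `CC(=O)[N-:1]/[N+:7](C)=[N:4]/C(F)F` is an open chain of three nitrogen atoms, N1, N7 and N4, with a formal negative charge on N1, a formal positive charge on N7 and a double bond N4-N7. The alkyne `[CH:3]#[C:6]C(F)(F)F` has its triple bond C3-C6 at the end of the molecule, with a hydrogen on C3 and a trifluoromethyl group on C6. The right side holds one molecule, `CC(=O)[N:1]1[C:6](C(F)(F)F)=[CH:3][N:4](C(F)F)[N:7]1C`, a neutral ring with the three nitrogen atoms in a row and the two carbon atoms next to each other. Two bonds are new in it. N4-C3 joins the nitrogen that bears the difluoromethyl group to the alkyne carbon that bears the hydrogen. N1-C6 joins the nitrogen that bears the acetyl group to the alkyne carbon that bears the trifluoromethyl group. No bond breaks as drawn. N4-N7 drops to a single bond, and C3-C6, triple on the left, is a double bond on the right. The formal charges on N1 and N7 are gone from the drawing.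

Throughout this class two molecules become one; the level is B3LYP-D3(BJ)/def2-SVP in the gas phase, for geometries and harmonic frequencies too; each reaction energy is the difference between the separate, relaxed molecules of the two sides: what the product side has, less what the reactant side has. The electronic reaction energy of this step, -72.5 kcal/mol, becomes -68.7 kcal/mol with zero-point energy: the correction amounts to +3.8 kcal/mol. Zero-point energy is what vibrations hold even at absolute zero; two molecules end as one, so free motion has turned into further vibrations, and the product side holds more zero-point energy. Over all 22,029 computed steps in which two molecules become one, whatever their class, none larger than 28 non-hydrogen atoms, the correction has a median of +4.5 kcal/mol, and four in five lie between +3.4 kcal/mol and +5.6 kcal/mol; so a step of no known class is estimated by its electronic reaction energy plus 4.5 kcal/mol, with 1.1 kcal/mol as the margin. That margin comes from the classes counted, most of them cycloadditions, and holds less often outside them. In this class by itself 413 steps are counted: a median correction of +4.1 kcal/mol, with four in five from +3.6 kcal/mol to +4.5 kcal/mol; this step's own correction lies inside that range. The finer rule puts the reaction energy with zero-point energy of a further step of the class at its electronic reaction energy plus 4.1 kcal/mol, margin 0.5 kcal/mol, as far as that range reaches from the median; neither margin says how accurate a reaction energy is at this level: each measures the spread of the correction. Worked on this step, the rule by the count of molecules gives -68.0 kcal/mol; computed: -68.7 kcal/mol; 0.7 kcal/mol apart, inside the count's margin of 1.1 kcal/mol. With the class known, -72.5 kcal/mol plus 4.1 kcal/mol comes to -68.4 kcal/mol, which leaves 0.3 kcal/mol to the computed -68.7 kcal/mol, inside the class's margin of 0.5 kcal/mol; the nearer estimate is the class's.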